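Look at what sits on the reacting atoms in the drawing: `[H]/N=[CH:2]/[N:1]=[C:5](/N)C(N)O>>N=[C:2]=[N:1][CH:5](N)C(N)O`. The steps of its class are taken from two public data sets and computed anew: those in which the same pattern of bonds between the same elements forms, breaks and changes in order.

C2 has three partners in the reactant: the hydrogen H2, an imine nitrogen joined by a double bond and carrying a hydrogen of its own, and N1, joined by a single bond. N1 stands in the middle of the chain and carries no hydrogen; it has its single bond to C2 and a double bond to C5. C5 also has three partners: N1, an amino group, and a saturated carbon that bears a second amino group, a hydroxyl group and one hydrogen. The reactant is an open chain with two carbon-nitrogen double bonds, linked through N1, and the drawing holds no ring. The amino group on C5, the imine nitrogen on C2 and the whole saturated carbon with its groups appear in the product with the same bonds they have in the reactant.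

The change is confined to C2, N1, C5 and H2. H2 passes from one carbon to the other, across N1: the C2-H2 bond breaks and the C5-H2 bond forms, in the same step. C2-N1 rises to a double bond, and C5-N1 drops to a single bond. At the saddle point these four atoms form a ring of four atoms.

New in the product, `N=[C:2]=[N:1][CH:5](N)C(N)O`, is the carbodiimide unit: C2 now bears two double bonds, one to N1 and one to the imine nitrogen, and C5 is a saturated carbon bearing the former H2.

Counted from the minimum at the reactant end of the path: electronic energies, gas phase, geometries from B3LYP-D3(BJ)/def2-SVP throughout. From B3LYP/def2-SVP to B3LYP-D3(BJ)/def2-SVP this step's barrier goes from 69.1 kcal/mol to 69.1 kcal/mol: by 0.0 kcal/mol. Over 44 steps of the class, computed alike, that change has a median of -0.2 kcal/mol; its middle eight tenths run from -0.9 kcal/mol to 0.0 kcal/mol: this step lies at the upper edge of that span. A small median move, -0.2 kcal/mol: what counts on a next step of this class computed alike is the allowance, 0.7 kcal/mol around the barrier at B3LYP/def2-SVP with the median added: it held in eight of ten or more of these steps. For this step too the sum came within the allowance: 68.9 kcal/mol, 0.2 kcal/mol from its barrier at B3LYP-D3(BJ)/def2-SVP; with nothing added the two barriers lie 0.0 kcal/mol apart; this step is itself among the 44 steps counted.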